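Two bonds have to be made in `CCC(=O)/[C:8](C)=[S+:4]/[O-:2].FC(F)(F)[C:6]#[C:9]C(F)(F)F>>CCC(=O)[C@:8]1(C)[S:4][O:2][C:9](C(F)(F)F)=[C:6]1C(F)(F)F`: C8-C6 and O2-C9. Two bonds already drawn also change: C8-S4 drops to a single bond, and C6-C9 drops to a double bond. S4 stays joined to O2 on both sides of the arrow.

The left-hand partner, `CCC(=O)/[C:8](C)=[S+:4]/[O-:2]`, is a sulfine. Its C8 carries a methyl group and a propanoyl group and is double-bonded to S4; S4 holds the positive formal charge and O2 the negative one. The other partner, `FC(F)(F)[C:6]#[C:9]C(F)(F)F`, is an alkyne with a trifluoromethyl group on each of its carbons, C6 and C9. In the product, `CCC(=O)[C@:8]1(C)[S:4][O:2][C:9](C(F)(F)F)=[C:6]1C(F)(F)F`, the ring has five members: three carbons, one sulfur and one oxygen. C8 now has four different groups around it: S4, C6, the methyl group and the propanoyl group. The C6-C9 double bond stands in the ring, each of its carbons still carrying its trifluoromethyl group.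

The step drawn here, read from left to right, is a 1,3-dipolar cycloaddition of a sulfine (a thiocarbonyl oxide) to an alkyne. This sulfine has two forms, and this step starts from the one with the larger group on carbon across from the oxygen; its barrier and reaction energy count from that form alone.

For a chemist planning this, the open matters are how high the climb is and where along the path its top comes. Before any number goes down, the ground rules: energies are given in electronic energy at B3LYP-D3(BJ)/def2-SVP in the gas phase and a barrier is counted from the complex of the two partners, unless something else is named. The bond orders are of Wiberg's kind, in the IAO basis. At the transition state the reacting atoms form a ring of five atoms, and the carbonyl group on C8 stands s-cis: its oxygen is on the same side of its bond to C8 as the double bond C8-S4.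

How high is the transition state that joins C8 to C6 and O2 to C9? The calculation gives a 16.6 kcal/mol barrier at B3LYP-D3(BJ)/def2-SVP in the gas phase, in electronic energy, above the complex of the two partners. Set next to it stands a 22.9 kcal/mol barrier at ωB97M-V/def2-TZVP//B3LYP-D3(BJ)/def2-SVP in the gas phase, in electronic energy, above the complex of the two partners.

Where on the path does that transition state lie? The transition state is reached at 41% of the stretch of the path in which the bonds change. The atoms to watch are C8 and C6, and O2 and C9: once 41% of the stretch of the path in which the bonds change lies behind, the electronic energy at B3LYP-D3(BJ)/def2-SVP in the gas phase has come to 16.6 kcal/mol above the complex of the two partners; C8-C6 measures 2.41 Å (bond order 0.25), O2-C9 measures 1.97 Å (0.37).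

With C8-C6 and O2-C9 at these values, is this transition state early or late? Early or late is judged here by the bond orders: on average the two forming bonds have come 29% of their way at the transition state (early under 40%, late over 60%), which makes it early; the place on the way, in per cent of the stretch, is a second measure. The path has a single stage.

Then look again at C8 with C6 and O2 with C9: once 76% of the stretch of the path in which the bonds change lies behind, the electronic energy at B3LYP-D3(BJ)/def2-SVP in the gas phase has come to 9.4 kcal/mol below the complex of the two partners; C8-C6 measures 2.01 Å (bond order 0.74), O2-C9 measures 1.48 Å (0.96).

The path goes on beyond the point at 76% of that stretch: the energy there is still 43.1 kcal/mol above the minimum at the product end of the path. The step as drawn has a reaction energy of -52.5 kcal/mol at B3LYP-D3(BJ)/def2-SVP in the gas phase, in electronic energy, between the minima at the two ends of the path. The def2-SVP basis is too small for the bonds of oxidised sulfur. On the same geometries the more reliable ωB97M-V/def2-TZVP gives this step a reaction energy of -46.6 kcal/mol.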